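`C[NH:6]C1CC1.[O:7]=[NH:4]`

On seeing the two structures, the forecaster thought of one concerted addition across the nitrogen-oxygen double bond. N6 would attack N4 while H6 would move over to O7. The forecaster reasoned that the four-membered ring at the transition state would cost energy. It also argued that moving a proton between two poorly aligned heteroatoms would add to that cost. The forecaster judged that the methyl and cyclopropyl groups would make N6 a better donor. It concluded that the barrier would lie beneath that of an unsubstituted amine. The proton should be shared between N6 and O7 at the transition state, with the breaking and the forming bond stretched to similar lengths. The forecaster pictured N6-N4 as partly formed and the proton as roughly midway, and it concluded that the transition state would be central.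

What has to be known to test all this? The cast comes first: partner A is `C[NH:6]C1CC1`, which bears H6 and N6, and partner B is `[NH:4]=[O:7]`, which bears N4 and O7. N6 carries a methyl group, a cyclopropyl group and H6, while N4 carries one hydrogen and a double bond to O7. In the drawn product N6-N4 and O7-H6 are new bonds, N6-H6 is lost, and N4-O7 drops to a single bond.

Does an intermediate interrupt the way from one end to the other? The path runs in one stage. Any energy needs a convention, and here it is this: barriers are counted from the complex of the two partners; unless something else is named they are given in electronic energy, in the gas phase, at ωB97M-V/def2-TZVP//B3LYP-D3(BJ)/def2-SVP. What must the two partners pay to reach their transition-state shapes? The electronic distortion energy of partner A at B3LYP-D3(BJ)/def2-SVP in the gas phase, 12.9 kcal/mol, is smaller than that of partner B, 23.4 kcal/mol. On the other side of the ledger stands an electronic interaction energy of -10.4 kcal/mol between the two distorted partners at the transition state at B3LYP-D3(BJ)/def2-SVP in the gas phase. What does the whole step yield? The calculation arrives at a reaction energy of -10.1 kcal/mol in electronic energy between the minima at the two ends of the path at ωB97M-V/def2-TZVP//B3LYP-D3(BJ)/def2-SVP in the gas phase. And how high is the climb itself? The barrier in electronic energy above the complex of the two partners in the gas phase, always with the saddle point and the minima on both sides as optimised at B3LYP-D3(BJ)/def2-SVP, comes to 30.5 kcal/mol at B3LYP-D3(BJ)/def2-SVP, 27.2 kcal/mol at M06-2X/def2-TZVP and 27.6 kcal/mol at ωB97M-V/def2-TZVP. The blind forecast of 18.0 kcal/mol for the barrier in electronic energy above the complex of the two partners at ωB97M-V/def2-TZVP//B3LYP-D3(BJ)/def2-SVP in the gas phase came out 9.6 kcal/mol too low.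

Now the geometry, beginning with the bond that must break. The computed path opens with N6-H6 measuring 1.02 Å at the reactant end of the path. The optimised structure of the transition state has N6-H6 measuring 1.14 Å at the transition state; the forecast of 1.30 Å for N6-H6 came out 0.16 Å too long. What of the oxygen side of the same hydrogen? The path ends with O7-H6 measuring 0.98 Å at the product end of the path. The transition state has O7-H6 measuring 1.50 Å at the transition state. The forecast of 1.28 Å for O7-H6 came out 0.22 Å too short. The new link between the nitrogens still needs its number: the path ends with N6-N4 measuring 1.42 Å at the product end of the path, and the transition state has N6-N4 measuring 1.53 Å at the transition state.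

Now the electrons. By bond order is meant the Wiberg bond order in the IAO basis, by charge the IAO charge, at B3LYP-D3(BJ)/def2-SVP. Which direction of flow do the frontier orbitals offer? The gap from the HOMO of partner A to the LUMO of partner B at B3LYP-D3(BJ)/def2-SVP, 2.9 eV, is smaller than the gap from the HOMO of partner B to the LUMO of partner A at B3LYP-D3(BJ)/def2-SVP, 8.2 eV. How much charge has moved? In the calculation, partner A has given up 0.55 e of charge at the transition state, and partner B has taken up 0.55 e of charge at the transition state. Atom by atom, N6 carries -0.36 e on N6 at the reactant end of the path and then -0.05 e on N6 at the transition state. O7 carries -0.24 e on O7 at the reactant end of the path and then -0.64 e on O7 at the transition state.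

How far has each bond come? N6-N4 has covered 87% of the way to its product bond order. At the hydrogen, O7-H6 has covered 31% of the way to its product bond order, and N6-H6 has covered 33% of the way to its product bond order. The link between N4 and O7 shows N4-O7 with a bond order of 1.08. On average the three forming and breaking bonds stand at 50% of their change in bond order. Beside these figures stands a synchronicity of 0.64 at the transition state. And the overall look of the transition state? The blind forecast that the transition state would be central holds: this is a central transition state.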